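`CO[C:1](=O)[C@@:4]1(C)[CH:6]=[CH:2][C:5](c2cc(F)cc(F)c2)=[CH:8]1`

C1-C8 has to be made and C1-C4 has to be broken, and both bonds belong to the reaction as drawn: `CO[C:1](=O)[C@@:4]1(C)[CH:6]=[CH:2][C:5](c2cc(F)cc(F)c2)=[CH:8]1>>CO[C:1](=O)[C@H:8]1[C:4](C)=[CH:6][CH:2]=[C:5]1c1cc(F)cc(F)c1`. As drawn, from left to right, this step is a [1,5]-sigmatropic shift of an acyl group around a cyclopentadiene ring.

Take the reactant ring atom by atom. It is a five-membered carbon ring with one saturated ring atom, C4, and the other four ring atoms tied up in two double bonds, C2-C6 and C8-C5. C4 carries two groups outside the ring: a methyl group and the methyl ester group, whose carbonyl carbon is C1. The carbonyl oxygen and the methoxy group stay on C1 on both sides of the arrow, and the group travels as one unit. C6 and C2 each carry one hydrogen. C8 also carries one hydrogen and nothing else. Its ring neighbour C5 carries the aryl group, a phenyl ring with two fluorines, each meta to the ring's bond to C5.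

C4 and C8 are ring neighbours on both sides of the arrow, so the ester carbon moves from one ring atom to the atom directly beside it. In the same step, C1-C4 breaks and C1-C8 forms. In the product the ring still has the same five carbons, but the saturated ring atom is now C8. It holds its hydrogen and the ester group, and its ring neighbours are C4 and C5. No hydrogen changes its place anywhere in the step.

The double bonds shift to make room. C4-C6 rises to a double bond and C5-C2 rises to a double bond, while C8-C5 drops to a single bond and C2-C6 drops to a single bond. C4 keeps its methyl group and now lies at one end of the new diene, and C5 keeps the aryl group at the other end. Both ends of that diene are bonded to C8, which carries the ester group.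

How far a bond has come means the share that it has made of its change in Wiberg bond order between the path's two ends; energies are electronic, at B3LYP-D3(BJ)/def2-SVP, in the gas phase, counted from the minimum at the reactant end of the path. This step's barrier is 26.4 kcal/mol and its reaction energy -6.2 kcal/mol. The saddle point has C1-C8 at 1.88 Å (bond order 0.43) and C1-C4 at 1.88 Å (bond order 0.45). The 184 steps of its class, computed alike, have a median of 49% for how far the two forming and breaking bonds have come at the saddle point, and eight of ten lie between 48% and 52%; here it is 48% on the mean: this step lies at the lower edge of that span, within a point of its end. Up to a reaction energy of -2.7 kcal/mol, their median, these steps make up the half with the lower reaction energies, with saddle points at a median of 49%; the other half at 50%: within a point of each other: in this class the two halves do not part; this step is of the half with the lower reaction energies. Its class beside two others computed alike, in the order of their median reaction energies; each gives that median and the median of how far the bonds have come at the saddle points: 342 steps of the kind an intramolecular Diels-Alder reaction: -36.4 kcal/mol, 35%; 221 steps of the kind a [3,3]-sigmatropic rearrangement of an allylic imidate to an amide (the Overman type): -20.4 kcal/mol, 44%; this step's own class, 184 steps: -2.7 kcal/mol, 49%. Within 3 points of the median of this step's class: there lie eight of ten or more of its steps, and so much a next step of the class has to allow for.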